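Start with what the drawing hands you, the groups on and next to the reacting atoms: `COC(=O)C[C:8]([N-:7][N+:9]#[C:6]C)=[O:1]>>COC(=O)C[c:8]1[n:7][n:9][c:6](C)[o:1]1`. The step drawn here, read from left to right, is a ring closure of an N-acyl nitrile imine to a 1,3,4-oxadiazole.

What do you find at one end of the reactant? A methyl group on C6, and that carbon has a triple bond to N9. N9 carries the formal positive charge. Its neighbour N7 carries the formal negative charge, and a single bond joins the two nitrogens. Now look on the other side of N7. There you meet C8, a carbonyl carbon, with O1 double-bonded to it. What else stands on C8? A methylene group, and that methylene carries a methyl ester group. Keep that ester in view as a substituent: its own bonds appear nowhere among the bonds that change.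

So the chain of reacting atoms runs from C6 through N9, N7 and C8 to O1. Which atoms have to meet? The two ends of that chain, C6 and O1. C6-O1 is the one new bond, and it closes the ring. Which bonds answer to it? C8-O1 drops to a single bond, N7-C8 rises to a double bond, and C6-N9 goes from a triple to a double bond. Does anything break? As drawn, no bond is lost between any two atoms of the chain.

And what is new in the product? A five-membered ring. Within it, C6 now bears O1 as well as N9 and keeps its methyl group, while C8 keeps the methylene group with its ester. Both formal charges are gone.

In this class one molecule passes through the saddle point; level, geometries and harmonic frequencies: B3LYP-D3(BJ)/def2-SVP, gas phase; both barriers count from the reactant at its lowest located minimum. The energy that vibrations keep at absolute zero, the zero-point energy, differs between starting point and saddle point: that difference is added. In electronic energy 6.8 kcal/mol, with zero-point energy 6.4 kcal/mol: this reaction's correction comes to -0.4 kcal/mol. 97 reactions counted for the class: a median correction of -0.4 kcal/mol, four in five between -0.5 kcal/mol and -0.3 kcal/mol. Among these reactions a correction of -0.4 kcal/mol brought the electronic barrier to the one with zero-point energy, within a margin of 0.1 kcal/mol, in at least four cases in five. 6.8 kcal/mol less 0.4 kcal/mol leaves 6.4 kcal/mol; computed: 6.4 kcal/mol; the gap, 0.0 kcal/mol, lies inside the margin.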